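`C[C:9](=[CH2:4])[C:6](F)=[CH2:3].FC(F)C[CH:5]=[O:2]`

Student: How high is the barrier for this step, and how much does that number depend on the level of theory?

Tutor: Two bonds have to be made, C3-C5 and C4-O2, in `C[C:9](=[CH2:4])[C:6](F)=[CH2:3].FC(F)C[CH:5]=[O:2]>>C[C:9]1=[C:6](F)[CH2:3][C@H:5](CC(F)F)[O:2][CH2:4]1`. The step drawn here, read from left to right, is a hetero-Diels-Alder reaction of a diene with a heterodienophile. Of the drawn double bonds, C5-O2 drops to a single bond, C3-C6 drops to a single bond and C9-C4 drops to a single bond, while C6-C9 rises to a double bond.

Read the atoms one by one. The methylene end C3 is bonded to C6, the carbon that bears fluorine, and it joins the carbonyl carbon C5. The methylene end C4 is bonded to C9, the carbon that bears the methyl group, and it joins the carbonyl oxygen O2. The product holds a six-membered ring of C3, C5, O2, C4, C9 and C6, with the difluoroethyl chain on C5.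

The saddle point and the minima on both sides were optimised at B3LYP-D3(BJ)/def2-SVP. At the saddle point the reacting atoms C3, C5, O2, C4, C9 and C6 form a ring, exo in shape. Every other level is a single point on those structures. How high is the saddle point, and what does each level say of it?

What follows is electronic energy at B3LYP-D3(BJ)/def2-SVP in the gas phase, with each barrier counted from the separated molecules, wherever nothing else is named. The calculation gives a 16.2 kcal/mol barrier above the separated molecules, in electronic energy at B3LYP-D3(BJ)/def2-SVP in the gas phase. Now the basis set changes and the functional stays. The first single point comes to a 15.2 kcal/mol barrier above the separated molecules, in electronic energy at B3LYP-D3(BJ)/6-31G(d)//B3LYP-D3(BJ)/def2-SVP in the gas phase. The next basis set brings a 21.7 kcal/mol barrier above the separated molecules, in electronic energy at B3LYP-D3(BJ)/def2-TZVP//B3LYP-D3(BJ)/def2-SVP in the gas phase. Two other functionals then come in, each with its own basis set. One of them yields a 22.5 kcal/mol barrier above the separated molecules, in electronic energy at M06-2X/6-311+G(d,p)//B3LYP-D3(BJ)/def2-SVP in the gas phase. The other yields a 23.6 kcal/mol barrier above the separated molecules, in electronic energy at ωB97M-V/def2-TZVP//B3LYP-D3(BJ)/def2-SVP in the gas phase.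

And the two ends of the step? In the same order of levels, the step starts with a -30.9 kcal/mol reaction energy between the separate, relaxed molecules of the two sides, in electronic energy at B3LYP-D3(BJ)/def2-SVP in the gas phase. The two basis sets then give a -30.7 kcal/mol reaction energy between the separate, relaxed molecules of the two sides, in electronic energy at B3LYP-D3(BJ)/6-31G(d)//B3LYP-D3(BJ)/def2-SVP in the gas phase and a -24.0 kcal/mol reaction energy between the separate, relaxed molecules of the two sides, in electronic energy at B3LYP-D3(BJ)/def2-TZVP//B3LYP-D3(BJ)/def2-SVP in the gas phase. The other two functionals give a -32.0 kcal/mol reaction energy between the separate, relaxed molecules of the two sides, in electronic energy at M06-2X/6-311+G(d,p)//B3LYP-D3(BJ)/def2-SVP in the gas phase and a -30.8 kcal/mol reaction energy between the separate, relaxed molecules of the two sides, in electronic energy at ωB97M-V/def2-TZVP//B3LYP-D3(BJ)/def2-SVP in the gas phase.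

How large is each shift in the barrier, then, against the level of the geometry? Starting with the basis sets, with B3LYP-D3(BJ)/def2-SVP as the reference, B3LYP-D3(BJ)/6-31G(d)//B3LYP-D3(BJ)/def2-SVP moves the barrier, counted from the separated molecules, by no more than 1.0 kcal/mol, in electronic energy in the gas phase: the two values count as about the same. The second basis set comes next: with B3LYP-D3(BJ)/def2-SVP as the reference, B3LYP-D3(BJ)/def2-TZVP//B3LYP-D3(BJ)/def2-SVP gives a barrier, counted from the separated molecules, that is 5.5 kcal/mol higher, in electronic energy in the gas phase. Turning to the other functionals, with B3LYP-D3(BJ)/def2-SVP as the reference, M06-2X/6-311+G(d,p)//B3LYP-D3(BJ)/def2-SVP gives a barrier, counted from the separated molecules, that is 6.3 kcal/mol higher, in electronic energy in the gas phase. Finally, with B3LYP-D3(BJ)/def2-SVP as the reference, ωB97M-V/def2-TZVP//B3LYP-D3(BJ)/def2-SVP gives a barrier, counted from the separated molecules, that is 7.4 kcal/mol higher, in electronic energy in the gas phase.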